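`O[CH:8]=[CH2:1].C[N:2](C)[C:9]#N`

Student: What happens in the ring of four atoms at the saddle point of this step, and how high is its barrier?

Tutor: Begin with that ring of reacting atoms at the saddle point, N2, C9, C1 and C8, and read their labels in the reaction `O[CH:8]=[CH2:1].C[N:2](C)[C:9]#N>>C[N:2](C)[CH:8](O)[CH2:1][C:9]#N`. This step is classed by the bonds that change in it: a carbon-carbon bond forms, a carbon-nitrogen bond forms, a carbon-nitrogen bond breaks and a carbon-carbon double bond becomes a single bond; the other members are steps that start from two molecules, taken from a public data set and computed anew, that share this pattern. Of a structure only the changing bonds, and which of them have an atom in common, decide on membership; 10 non-hydrogen atoms is the largest member's size.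

The molecule `[CH2:1]=[CH:8]O` is ethenol: C8 carries the hydroxyl group and one hydrogen, and a double bond joins it to C1, a methylene end. The molecule `C[N:2](C)[C:9]#N` is dimethylcyanamide: N2 carries two methyl groups and a single bond to C9, and C9 is the carbon of the cyano group, triply bonded to its nitrogen. Two bonds form in this step: C9-C1 joins the cyano carbon to the methylene end, and N2-C8 joins the dimethylamino nitrogen to the hydroxyl-bearing carbon. N2-C9 breaks, and C8-C1 drops to a single bond. In the product `C[N:2](C)[CH:8](O)[CH2:1][C:9]#N`, C8 bears the hydroxyl group, one hydrogen and the dimethylamino group, while C1 bears two hydrogens and the cyano group.

The two barriers told here count from the separated molecules; in this class two molecules meet at the saddle point; all at B3LYP-D3(BJ)/def2-SVP in the gas phase, the geometries and harmonic frequencies too. To the electronic barrier is added the change in zero-point energy, the energy that a molecule's vibrations keep even at absolute zero. This step has an electronic barrier of 42.1 kcal/mol; with zero-point energy it stands at 43.2 kcal/mol: a correction of +1.1 kcal/mol. Among 210 steps of this class the correction runs from +0.3 kcal/mol to +1.9 kcal/mol in four cases of five, with +1.1 kcal/mol as its median; the step told here lies inside that range. With only the electronic barrier of a further step in hand: add 1.1 kcal/mol, keep 0.8 kcal/mol as margin; at least four of five counted steps lay inside. For this step the sum is 43.2 kcal/mol, the computed barrier 43.2 kcal/mol: a gap of 0.0 kcal/mol, inside the margin.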